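`FC(F)(F)[C:4]#[N+:9][O-:8].COB(OC)[C:3]#[CH:2]>>COB(OC)[c:3]1[c:4](C(F)(F)F)[n:9][o:8][cH:2]1`

`FC(F)(F)[C:4]#[N+:9][O-:8].COC[C:3]#[CH:2]>>COC[c:3]1[c:4](C(F)(F)F)[n:9][o:8][cH:2]1`

Taken from left to right as drawn, each of the two reactions is a 1,3-dipolar cycloaddition of a nitrile oxide to an alkyne.

One group on C3 is the single change: the dimethoxyboryl member carries a dimethoxyboryl group there, joined through boron, and the methoxymethyl member carries a methoxymethyl group, joined through its methylene carbon. On the left-hand side of each reaction stand two molecules. One is the nitrile oxide, with a trifluoromethyl group on C4, a triple bond from C4 to N9, and N9 joined to O8, with a positive charge on N9 and a negative charge on O8. The other is an alkyne, with a triple bond from C3 to C2 and a hydrogen on C2. On the right-hand side stands one molecule, built on a five-membered ring of C2, C3, C4, N9 and O8. In both reactions it has two bonds that the left-hand side lacks: C4-C3 and O8-C2. No atoms bonded on the left come apart on the right. C4-N9 and C3-C2 appear as triple bonds on the left and as ring bonds on the right, and the two formal charges are gone. The changed group stands on C3 on both sides, directly on an atom whose bonds change: C3 is one end of the new C4-C3 bond.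

The same structures, those optimised at B3LYP-D3(BJ)/def2-SVP, are used at both levels; what is compared throughout is the electronic reaction energy in the gas phase; which member has the lower, that is the more negative, reaction energy is said only for differences above 1.0 kcal/mol; both reaction energies are defined alike: the difference between the separate, relaxed molecules of the two sides, with the left-hand side subtracted.

At B3LYP/def2-SVP the reaction energy of the dimethoxyboryl member is -77.7 kcal/mol and that of the methoxymethyl member -82.8 kcal/mol: a difference of 5.1 kcal/mol, and the methoxymethyl member lies lower.

The dimethoxyboryl member has a reaction energy of -84.4 kcal/mol at B3LYP-D3(BJ)/def2-SVP, the methoxymethyl member one of -87.9 kcal/mol; the methoxymethyl member's reaction energy is the lower of the two, by 3.5 kcal/mol.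

Subtracting the dimethoxyboryl member's reaction energy from the methoxymethyl member's gives the energy of a formal exchange: the methoxymethyl member's reaction forwards, the dimethoxyboryl member's backwards.

The dimethoxyboryl member's reaction energy shifts by -6.7 kcal/mol between B3LYP/def2-SVP and B3LYP-D3(BJ)/def2-SVP; the methoxymethyl member's shifts by -5.1 kcal/mol; with its sign, the difference is -5.1 kcal/mol before and -3.5 kcal/mol after the change, 1.6 kcal/mol apart.

For 245 counted pairs from 172 reactions of the class, the median sizes are 6.4 kcal/mol for the shift of a reaction energy and 0.4 kcal/mol for the change of a difference; in eight pairs out of ten the change stays at 0.9 kcal/mol or less; for the 162 pairs that can be ranked at B3LYP/def2-SVP, the ranking at B3LYP-D3(BJ)/def2-SVP is the same in 144, reversed in none and too close to call in 18; this pair is one of the pairs counted for the class.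

On a further pair from this class, the difference at B3LYP-D3(BJ)/def2-SVP can be put equal to the one at B3LYP/def2-SVP, a rule that is off by 0.9 kcal/mol or less eight times out of ten; in 144 of the 162 ranked pairs the lower member stays the same; for a single reaction energy the median shift is 6.4 kcal/mol: at least twice a difference's 0.4 kcal/mol; agreement between the two settings is counted; the accuracy of either level is a separate matter.

In this pair the difference changes by 1.6 kcal/mol, outside the rule's 0.9 kcal/mol; the methoxymethyl member stays the lower member, at B3LYP/def2-SVP and at B3LYP-D3(BJ)/def2-SVP.

How often such an estimate holds was counted on some computed cases of the class; for further cases it may hold less often.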